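`C[N:9](C)Cc1cccc(F)c1.[CH3:8][F:7]`

N9-C8 forms and C8-F7 breaks on the way across `C[N:9](C)Cc1cccc(F)c1.[CH3:8][F:7]>>C[N+:9](C)(Cc1cccc(F)c1)[CH3:8].[F-:7]`. The step drawn here, read from left to right, is a Menshutkin reaction (an amine with an alkyl halide).

On the left stand two neutral molecules. In the amine, N9 is bonded to three carbons: two methyl groups and a methylene group that links it to a benzene ring. That six-membered ring carries one fluorine, meta to the methylene group, and the bonds of the ring and of that fluorine stay as drawn on both sides. The other molecule is methyl fluoride, in which C8 carries three hydrogens and F7. On the right, N9 is bonded to four carbons, with C8 as the new partner, and it carries a formal plus charge. F7 stands alone as fluoride with a formal minus charge. Two neutral molecules on the left therefore give one cation and one anion on the right.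

Read as bonds alone, the count is simple: one new bond, one lost, and nothing else drawn differently. N9 keeps its two methyl groups and its methylene group, and C8 keeps its three hydrogens. C8 is the atom at which both changes meet.

Anyone planning to run this wants two things from the calculation: where the transition state lies and how high the barrier is. Before any energy comes in, here are the ground rules: unless something else is named, an energy here is an electronic energy at B3LYP-D3(BJ)/ma-def2-SVP (with p functions on hydrogen) in a conductor-like polarizable continuum model of acetonitrile, and a barrier is counted from the complex of the two partners; the geometries were optimised in that medium too. By bond order is meant the Wiberg bond order in the IAO basis.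

Take N9, C8 and F7, the three atoms that carry the change: 1% into the stretch of the path in which the bonds change, the electronic energy at B3LYP-D3(BJ)/ma-def2-SVP (with p functions on hydrogen) in a conductor-like polarizable continuum model of acetonitrile stands at 4.6 kcal/mol above the complex of the two partners; N9-C8 is 2.45 Å long (bond order 0.07), C8-F7 is 1.43 Å long (0.80).

Where does the transition state lie? The transition state comes at 46% of the stretch of the path in which the bonds change. Judged by how far the bond changes have come, the transition state is central. The path has a single stage.

How high is the barrier? The step has a barrier in electronic energy above the complex of the two partners at B3LYP-D3(BJ)/ma-def2-SVP (with p functions on hydrogen) in a conductor-like polarizable continuum model of acetonitrile that comes to 16.8 kcal/mol. Right beside that comes a barrier in electronic energy above the complex of the two partners at ωB97M-V/def2-TZVP//B3LYP-D3(BJ)/ma-def2-SVP (with p functions on hydrogen) in a conductor-like polarizable continuum model of acetonitrile that comes to 22.0 kcal/mol.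

Now look again at N9, C8 and F7: 100% into the stretch of the path in which the bonds change, the electronic energy at B3LYP-D3(BJ)/ma-def2-SVP (with p functions on hydrogen) in a conductor-like polarizable continuum model of acetonitrile stands at 2.8 kcal/mol below the complex of the two partners; N9-C8 is 1.56 Å long (bond order 0.88), C8-F7 is 2.33 Å long (0.05).

The point at 100% of that stretch is not the path's end: its energy stands 8.8 kcal/mol above the minimum at the product end of the path. The calculation gives a -11.6 kcal/mol reaction energy in electronic energy between the minima at the two ends of the path at B3LYP-D3(BJ)/ma-def2-SVP (with p functions on hydrogen) in a conductor-like polarizable continuum model of acetonitrile.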